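`C/[CH:5]=[CH:6]/[CH:4]=[CH:1]/CO.C[C:2]#[C:9]C#N>>C[C@H:5]1[CH:6]=[CH:4][C@@H:1](CO)[C:9](C#N)=[C:2]1C`

`CO/[CH:1]=[CH:4]/[CH:6]=[CH:5]/C.C[C:2]#[C:9]C#N>>CO[C@H:1]1[CH:4]=[CH:6][C@@H:5](C)[C:2](C)=[C:9]1C#N`

Read from left to right, both reactions drawn here are of one class: each is a Diels-Alder reaction with an alkyne as the dienophile.

A single group on C1 separates the two structures: the hydroxymethyl member has a hydroxymethyl group there, joined through its carbon, and the methoxy member has a methoxy group there, joined through its oxygen. Each group holds one carbon and one oxygen, and the two atoms run in opposite order outward from C1. The rest of the drawing is common to both. Each diene is a conjugated chain running C1, C4, C6, C5, with double bonds at C4-C1 and C5-C6 and a methyl group on C5. The partner in both is an alkyne with a methyl group on C2, a cyano group on C9, and the triple bond at C2-C9. Two new bonds form, C5-C2 and C1-C9, and no bond breaks outright. C5-C6 and C4-C1 each drop to a single bond, C6-C4 rises to a double bond, and C2-C9 drops to a double bond. C1 gains a bond, and the varied group sits directly on that atom. Each product is a six-membered carbon ring with double bonds at C6-C4 and C2-C9, carrying the varied group on C1, methyl groups on C5 and C2, and the cyano group on C9.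

All barriers here are electronic energies from one level, B3LYP-D3(BJ)/def2-SVP; two barriers that lie 1.0 kcal/mol or less apart count as too close to call; both media use one set of geometries, optimised in the gas phase; the two barriers have the same kind of zero: the separated molecules.

The hydroxymethyl member comes to a barrier of 15.2 kcal/mol in the gas phase, the methoxy member to one of 15.4 kcal/mol; the gap, 0.2 kcal/mol, is too close to call.

The barriers in a conductor-like polarizable continuum model of acetonitrile are 17.1 kcal/mol for the hydroxymethyl member and 15.2 kcal/mol for the methoxy member; the methoxy member's is the lower by 1.9 kcal/mol.

The barriers move by +1.9 kcal/mol for the hydroxymethyl member and by -0.2 kcal/mol for the methoxy member between the gas phase and the conductor-like model of acetonitrile; the gap between the two, counted as the methoxy member's barrier less the hydroxymethyl member's, changes from +0.2 kcal/mol to -1.9 kcal/mol, by 2.1 kcal/mol.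

Over 89 counted pairs, made of 121 reactions of this class, a single barrier moves by a median of 0.9 kcal/mol, the gap of a pair by a median of 0.4 kcal/mol, signs left aside; eight of ten gaps stay within 0.9 kcal/mol; 55 of the pairs have a gap that is called in the gas phase: in the conductor-like model of acetonitrile the order is kept in 51 of these, turned round in none and too close to call in 4; this pair is among those counted.

With a further pair of the class in view, the gap in the gas phase carries over to the conductor-like model of acetonitrile as it is, within 0.9 kcal/mol in eight cases of ten; against a gap's 0.4 kcal/mol, a barrier's own median move is 0.9 kcal/mol: twice as much or more; these numbers leave aside how near the continuum model comes to the truth.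

For this pair the gap's move is 2.1 kcal/mol: beyond the 0.9 kcal/mol that covers eight cases of ten; too close to call in the gas phase, the pair's order is called in the conductor-like model of acetonitrile: the methoxy member has the lower barrier.

How often such an estimate holds was counted on some computed cases of the class; for further cases it may hold less often.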